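`CC(C)(C)c1ccc(S(=O)([N:2]2[CH2:3][CH2:4][N:7]([CH2:6][CH2:5]2)[C@@H:1](C(C)C)C(=O)N2CCCC2)=O)cc1`

A: The atoms that move are C4-C3-N2-C5-C6-N7, the whole saturated ring of this molecule: `CC(C)(C)c1ccc(S(=O)([N:2]2[CH2:3][CH2:4][N:7]([CH2:6][CH2:5]2)[C@@H:1](C(C)C)C(=O)N2CCCC2)=O)cc1`. No bond forms or breaks along the path, and start and end are drawn alike.

B: The ring holds N2 and N7 opposite each other, with C3-C4 along its flank and C5-C6 along the other. N2 carries a sulfonyl group, whose benzene ring bears a tert-butyl group at the para position. N7 carries C1, a stereocentre bearing an isopropyl group and the carbonyl of an amide, and the amide nitrogen closes a pyrrolidine ring.

A: The step is a piperazine ring moving out of its chair.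

B: What produced the numbers for this motion?

A: The energies and geometries were computed with OrbMol v2, a neural network potential. Before those numbers, let us hear the blind forecast.

B: The forecaster saw N2 as flattened by its sulfonyl group, which softened the torsions around it, and N7 as a pyramidal amine holding the bulky C1. It took the start chair as comfortable, with C1 equatorial and clear of the ring hydrogens. It placed the main cost of leaving that chair in eclipsing around C3-C4 and C5-C6, reasoning that the bonds to nitrogen eclipsed more cheaply because nitrogen carried fewer substituents than carbon. It judged the peak somewhat below that of a saturated carbocycle, and thought that N7 could adjust during the motion, keeping C1 pseudo-equatorial and trimming the peak further. It pictured the twist-boat as retaining some eclipsing and bringing the N2 and N7 sides closer across the ring, with mild repulsion. It supposed that the sulfonyl group adapted easily there and that the distant aryl group gave little help.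

A: Now the calculation, point by point along the path.

B: Which shapes did it find?

A: The ring starts as a chair and ends as a twist-boat. In the chair, C1 on N7 is equatorial.

B: What zero and scale apply to the energies?

A: The scale is gas-phase electronic energy, from the first minimum. The ring then makes a climb of 11.7 kcal/mol to the saddle point. The barrier is that of a single initial conformer.

B: Where does the path end?

A: The end lies 4.8 kcal/mol above the start. From there the ring faces a return barrier of 6.9 kcal/mol.

B: How do the nitrogens respond along the path?

A: The sum of the three bond angles at N7 is about 340° in the chair, 343° at the transition state and about 345° in the twist-boat. In the chair the angle sum at N2 is about 355°, at the saddle point 350°, in the twist-boat about 350°.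

B: What did that method learn from?

A: The potential mimics ωB97M-V with def2-TZVPD.

B: How did the forecast fare?

A: On the barrier the forecaster said 9.5 kcal/mol, which is 2.2 kcal/mol too low. On end minus start the forecaster gave 5.0 kcal/mol, which is 0.2 kcal/mol too high.

B: How much of the full motion does this path cover?

A: This is the first leg of a ring inversion; the way on to the other chair was not computed.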